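`C/[N:4]=[C:2](C(F)F)/[CH:9]=[CH:6]\[O:1][SiH:3](C)C>>C[N:4](/[C:2](C(F)F)=[CH:9]\[CH:6]=[O:1])[SiH:3](C)C`

`C/[N:4]=[C:2](C)/[CH:9]=[CH:6]\[O:1][SiH:3](C)C>>C[N:4](/[C:2](C)=[CH:9]\[CH:6]=[O:1])[SiH:3](C)C`

As drawn, from left to right, either reaction is a 1,5-shift of a silyl group from oxygen to nitrogen.

Common to the difluoromethyl member and the methyl member is a chain of five atoms, O1, C6, C9, C2 and N4, with a dimethylsilyl group on O1 and a methyl group on N4; the silicon, Si3, also carries one hydrogen. Each reactant is a silyl enol ether at the O1 end and an imine at the N4 end, and the single bond C2-C9 joins the C9-C6 double bond to the N4-C2 double bond. In both reactions N4-Si3 forms and O1-Si3 breaks, which takes the silicon from one end of the chain to the other. Along the chain, C6-O1 rises to a double bond, C2-C9 rises to a double bond, N4-C2 drops to a single bond and C9-C6 drops to a single bond. The one group that differs stands on C2: a difluoromethyl group in the difluoromethyl member, a methyl group in the methyl member. C2 neither gains nor loses a neighbour; it is bonded directly to N4, the atom that takes up the silicon, and lies three bonds from O1. Each product is an aldehyde at C6, with O1 as its oxygen, and carries the silylated N4 on the carbon-carbon double bond C2-C9.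

The two barriers have one kind of zero: the reactant at its lowest located minimum; both levels are asked on one set of geometries, optimised at B3LYP-D3(BJ)/def2-SVP; every barrier below is an electronic energy in the gas phase; two barriers that lie 1.0 kcal/mol or less apart count as too close to call.

The barriers at M06-2X/def2-TZVP are 4.8 kcal/mol for the difluoromethyl member and 9.3 kcal/mol for the methyl member: the two lie 4.5 kcal/mol apart, and the difluoromethyl member has the lower barrier.

At ωB97M-V/def2-TZVP, the difluoromethyl member has a barrier of 4.1 kcal/mol and the methyl member one of 9.0 kcal/mol; the difluoromethyl member's is the lower by 4.9 kcal/mol.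

Going from M06-2X/def2-TZVP to ωB97M-V/def2-TZVP, the barrier of the difluoromethyl member moves by -0.7 kcal/mol, that of the methyl member by -0.3 kcal/mol; the gap between the two, counted as the methyl member's barrier less the difluoromethyl member's, changes from +4.5 kcal/mol to +4.9 kcal/mol, by 0.4 kcal/mol.

Taking the counted pairs of the class together, 72 pairs of 62 reactions, a barrier's move has a median size of 1.3 kcal/mol, a gap's move one of 0.4 kcal/mol, and eight of ten gaps move by no more than 0.7 kcal/mol; of the 51 pairs whose gap is called at M06-2X/def2-TZVP, the order is kept at ωB97M-V/def2-TZVP by 50, turned round by none and too close to call for 1; this pair is one of those counted.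

For a further pair of this class, the gap at ωB97M-V/def2-TZVP is estimated as the gap at M06-2X/def2-TZVP, plus or minus 0.7 kcal/mol in eight cases of ten; against a gap's 0.4 kcal/mol, a barrier's own median move is 1.3 kcal/mol: twice as much or more; these numbers leave aside how near either level comes to the truth.

With 0.4 kcal/mol, the move of this pair's gap lies within the 0.7 kcal/mol that eight of ten keep; the difluoromethyl member has the lower barrier at M06-2X/def2-TZVP and at ωB97M-V/def2-TZVP alike: the order holds.

How often such an estimate holds was counted on some computed cases of the class; for further cases it may hold less often.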